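Note to self on the anchored estimate. What can be said about this barrier before anything is computed for this molecule? Start with the drawings and read them slowly.

The two reactants are `C[C:7](C)=[CH2:1]` and `N[CH:5]=[O:4]`, and the product is `C[C:7]1(C)[O:4][CH:5](N)[CH2:1]1`. In the alkene, C7 carries two methyl groups and is double-bonded to the methylene carbon C1. In the amide, C5 carries the amino group and one hydrogen and is double-bonded to O4. The product is a ring of four atoms as drawn: C7, O4, C5 and C1. Reading off the changes: C1-C5 forms and C7-O4 forms. C7-C1 drops to a single bond, and C5-O4 drops to a single bond. The amino group stays on C5 and the two methyl groups stay on C7. In the calculation the reacting atoms form a ring of four atoms at the transition state. Where along the path does that point lie? By the computed path, the saddle point is central.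

How high is the climb? A convention to fix before the energies: unless something else is named, an energy here is an electronic energy at ωB97M-V/def2-TZVP on geometries from B3LYP-D3(BJ)/def2-SVP in the gas phase, and a barrier is counted from the complex of the two partners. For this reaction the calculation finds a barrier of 57.3 kcal/mol in electronic energy above the complex of the two partners at ωB97M-V/def2-TZVP//B3LYP-D3(BJ)/def2-SVP in the gas phase. The other end of the path comes with a reaction energy of 8.5 kcal/mol in electronic energy between the minima at the two ends of the path at ωB97M-V/def2-TZVP//B3LYP-D3(BJ)/def2-SVP in the gas phase.

Now step back and pretend I only had the drawings. Which set of computed reactions can serve as the reference, and what ties it together?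

The members of the class share this much: C1-C5 and C7-O4 form, and C7-C1 and C5-O4 change their bond order, from two reactant molecules, in the RGD1 data set, computed anew at B3LYP-D3(BJ)/def2-SVP. Nothing else is shared by rule. The numbers of the class are counted over 40 of the reactions of this class from the RGD1 data set that we have computed anew, each with a path of our own that joins its two ends.

The anchor is a median barrier of the class of 58.0 kcal/mol in electronic energy above the complex of the two partners. The upper part of the spread is marked by a 90th-percentile barrier of the class of 71.6 kcal/mol. On the side of the reaction energies there is a median reaction energy of the class of 8.9 kcal/mol in electronic energy.

How close does this bring me to the case at hand? Here the class card's estimate of 58.7 kcal/mol for the barrier in electronic energy above the complex of the two partners at ωB97M-V/def2-TZVP//B3LYP-D3(BJ)/def2-SVP in the gas phase, made without this reaction, came out 1.4 kcal/mol too high. To judge how such estimates do over the set, I note a mean absolute error of 12.3 kcal/mol for the card's own estimate of the barrier in electronic energy (the median of the other members), each member left out in turn.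

The lengths of the two new bonds at the saddle point are left. What does the reference set say about them? For the carbon-carbon contact it has a median C1-C5 length of 1.84 Å at the transition states of the class, with a 10th-percentile C1-C5 length of 1.68 Å. For the carbon-oxygen contact it has a median C7-O4 length of 2.13 Å. Turning to the estimates for this reaction, the class card's estimate of 1.83 Å for C1-C5 at the transition state, made without this reaction, came out 0.17 Å too short. Likewise, the class card's estimate of 2.14 Å for C7-O4 at the transition state, made without this reaction, came out 0.17 Å too long. The optimised saddle point itself has C1-C5 at 2.00 Å and C7-O4 at 1.97 Å at the transition state.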